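`[CH3:8][OH:3].COC(=O)c1ccc(/[CH:7]=[N:5]/C)cc1>>[CH2:8]=[O:3].COC(=O)c1ccc([CH2:7][NH:5]C)cc1`

`[CH3:8][OH:3].CC(C)C/[CH:7]=[N:5]/C>>[CH2:8]=[O:3].CC(C)C[CH2:7][NH:5]C`

Taken from left to right as drawn, each of the two reactions is an uncatalysed transfer of two hydrogens from an alcohol to an imine.

Both the 4-(methoxycarbonyl)phenyl member and the isobutyl member begin with the same alcohol, methanol, `[CH3:8][OH:3]`, and both give the same carbonyl compound, formaldehyde, `[CH2:8]=[O:3]`. The alcohol's partner on the left-hand side is an imine, with a methyl group on N5 and, on C7, one hydrogen and the group that varies. The 4-(methoxycarbonyl)phenyl member has the imine `COC(=O)c1ccc(/[CH:7]=[N:5]/C)cc1`, and the isobutyl member has the imine `CC(C)C/[CH:7]=[N:5]/C`. Beside formaldehyde on the right-hand side stands a secondary amine: `COC(=O)c1ccc([CH2:7][NH:5]C)cc1` in the 4-(methoxycarbonyl)phenyl member and `CC(C)C[CH2:7][NH:5]C` in the isobutyl member.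

The bond changes are the same in both reactions. The right-hand side has two bonds that the left-hand side lacks, H8-C7 and H3-N5. Two bonds are gone, H8-C8 and O3-H3. C7-N5 drops to a single bond, and C8-O3 rises to a double bond.

The one group that changes stands directly on C7, on the left-hand side and on the right-hand side alike, and C7 is one of the atoms whose bonds change. In the 4-(methoxycarbonyl)phenyl member, that group is a benzene ring joined to C7 through one ring carbon, with the methyl ester on the ring carbon opposite. In the isobutyl member, it is a chain joined to C7 through a methylene carbon, and the next carbon along carries two methyl groups.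

Either member's reaction energy is a difference between the separate, relaxed molecules of the two sides: right-hand side less left-hand side; neither the kind of energy nor the medium changes: each number is an electronic reaction energy in the gas phase; lower means more negative or less positive, and a lower member is named only where the two differ by more than 1.0 kcal/mol; the structures of reactants and products were optimised once, at B3LYP-D3(BJ)/def2-SVP, and both levels use them.

Taken at B3LYP/def2-SVP, the reaction energy is 4.1 kcal/mol in the 4-(methoxycarbonyl)phenyl member's case and 0.7 kcal/mol in the isobutyl member's: a difference of 3.4 kcal/mol, and the isobutyl member lies lower.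

At B3LYP-D3(BJ)/def2-SVP the reaction energy of the 4-(methoxycarbonyl)phenyl member is 2.6 kcal/mol and that of the isobutyl member -0.4 kcal/mol: the isobutyl member is lower in reaction energy by 3.0 kcal/mol.

The difference, the isobutyl member's reaction energy less the 4-(methoxycarbonyl)phenyl member's, is what a formal exchange would cost or give: the isobutyl member's reaction forwards together with the 4-(methoxycarbonyl)phenyl member's backwards.

As the level changes, the 4-(methoxycarbonyl)phenyl member's reaction energy shifts by -1.5 kcal/mol, the isobutyl member's by -1.1 kcal/mol; that takes the difference from -3.4 kcal/mol to -3.0 kcal/mol: a change of 0.4 kcal/mol.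

The count for this class covers 169 pairs built from 157 reactions: a pair's difference changes by a median of 0.2 kcal/mol, against 0.5 kcal/mol for a reaction energy alone, both as sizes; in eight pairs out of ten the change is 0.6 kcal/mol or less; for the 117 pairs that can be ranked at B3LYP/def2-SVP, the ranking at B3LYP-D3(BJ)/def2-SVP is the same in 109, reversed in none and too close to call in 8; the pairs counted for the class include this pair.

In the case of one more pair from this class, the difference at B3LYP-D3(BJ)/def2-SVP can be put equal to the one at B3LYP/def2-SVP, a rule that is off by 0.6 kcal/mol or less eight times out of ten; the ranking is kept in 109 of 117 ranked pairs; for a single reaction energy the median shift is 0.5 kcal/mol: at least twice a difference's 0.2 kcal/mol; the counts compare one setting with the other and give no verdict on either level.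

Carried over unchanged, this pair's difference would be off by 0.4 kcal/mol, within the 0.6 kcal/mol allowed; at B3LYP/def2-SVP as at B3LYP-D3(BJ)/def2-SVP, the lower reaction energy belongs to the isobutyl member.

How often such an estimate holds was counted on some computed cases of the class; for further cases it may hold less often.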